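Look at the groups around the reacting atoms in this step: `C[C:1](C)=[O+:4][O-:8].C1COC(C[OH:5])O1>>C[C:1](C)([O:4][OH:8])[O:5]CC1OCCO1`. As drawn, from left to right, this step is an addition of the O-H bond of a single water or alcohol molecule across a carbonyl oxide, computed in the gas phase. What sits on C1? You find two methyl groups and a double bond to O4. O4 carries a formal positive charge and is bonded to O8, the end of the chain, which carries a formal negative charge. And the partner, `[OH:5]CC1OCCO1`? It is an alcohol: O5 carries H5 and is bonded to a methylene carbon. That methylene carbon stands on a ring of five atoms, three carbons and two oxygens, and the ring carbon bearing it lies between the two ring oxygens. Now read the right-hand side, which holds one molecule, `C[C:1](C)([O:4][OH:8])[O:5]CC1OCCO1`. Which bonds are new? C1-O5 forms, and O8-H5 forms. Which bond is gone? O5-H5 breaks. C1-O4 drops to a single bond. What does C1 carry now? It has four single bonds: two to its methyl groups, one to O4 and one to O5. O5 links C1 to the methylene carbon, and O8 carries the former H5. Neither formal charge remains.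

The energies are electronic, in the gas phase; each reaction energy is taken between the separate, relaxed molecules of the two sides; the geometries come from B3LYP-D3(BJ)/def2-SVP and stay the same at both levels. For this step the calculation gives a reaction energy of -47.7 kcal/mol at B3LYP-D3(BJ)/def2-SVP and of -38.9 kcal/mol at B3LYP-D3(BJ)/def2-TZVP, a shift of +8.8 kcal/mol. Over 95 counted steps of this class, shifts run from +6.6 kcal/mol to +10.3 kcal/mol in eight cases of ten, with a median of +8.8 kcal/mol; this step is among those counted and lies inside that span. With a further step of this class in hand, the reaction energy at B3LYP-D3(BJ)/def2-TZVP is estimated as the one at B3LYP-D3(BJ)/def2-SVP plus 8.8 kcal/mol, give or take 2.2 kcal/mol, as far as that span reaches from the median; the margin tells how well the one level can stand in for the other in this class, not how accurate either is. Worked on this step, -47.7 kcal/mol plus 8.8 kcal/mol makes -38.9 kcal/mol: the value at B3LYP-D3(BJ)/def2-TZVP, to the tenth.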